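`COC(=O)[C@H:1](F)[CH2:6][O:5][C:4](SC)=[S:7]`

C1 is the carbon that gives up its hydrogen. It carries four groups: a fluorine atom, a methyl ester group, the hydrogen H1 and the methylene carbon C6. C6 in turn is bonded to O5, and O5 to C4. C4 holds O5, a methylthio group and, by a double bond, the sulfur S7. C1 is a stereocentre in the drawing; on the product side it is a doubly bonded carbon with the fluorine atom and the ester group. Written with labels on the reacting atoms, the step is `COC(=O)[C@H:1](F)[CH2:6][O:5][C:4](SC)=[S:7]>>COC(=O)[C:1](F)=[CH2:6].CS[C:4](=[O:5])[SH:7]`. As drawn, from left to right, this step is a Chugaev elimination.

Comparing the two sides gives the changes. H1 moves from C1 to S7: H1-S7 forms and H1-C1 breaks. C6-O5 breaks as well. C1-C6 rises to a double bond, and the ester side leaves as `[CH2:6]=[C:1](F)C(=O)OC`. In the other fragment O5-C4 rises to a double bond and C4-S7 drops to a single bond; S7 now bears the former H1, the methylthio group stays on C4, and the fragment is `CS[C:4](=[O:5])[SH:7]`. In the transition state the reacting atoms C1, C6, O5, C4, S7 and H1 form a ring of six atoms. The calculation has the ester carbonyl s-cis there: its oxygen lies on the same side of its bond to C1 as the forming double bond C1-C6.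

The bond orders are of Wiberg's kind, in the IAO basis. What follows is electronic energy at B3LYP-D3(BJ)/def2-SVP in the gas phase, with each barrier counted from the minimum at the reactant end of the path, wherever nothing else is named. Start with H1, S7 and C1, along with C6-O5. 1% of the way along the stretch of the path in which the bonds change, the electronic energy at B3LYP-D3(BJ)/def2-SVP in the gas phase lies 11.7 kcal/mol above the minimum at the reactant end of the path; H1-S7 measures 2.14 Å (bond order 0.06), H1-C1 measures 1.10 Å (0.84), C6-O5 measures 1.45 Å (0.90).

What do C6-O5, H1-C1 and H1-S7 look like at a stop on the way up? 52% of the way along that stretch, the energy lies at 27.6 kcal/mol; H1-S7 measures 1.93 Å (bond order 0.14), H1-C1 measures 1.11 Å (0.75), C6-O5 measures 1.62 Å (0.80). The path goes on beyond the point at 52% of that stretch: the energy there is still 24.5 kcal/mol above the minimum at the product end of the path. The calculation gives a reaction energy of 3.1 kcal/mol between the minima at the two ends of the path, in electronic energy at B3LYP-D3(BJ)/def2-SVP in the gas phase.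

Where does the transition state lie? 75% of the stretch of the path in which the bonds change lies before the transition state. The three forming and breaking bonds have made 52% of their change in bond order at the transition state, on average: by that measure (under 40% early, over 60% late) it is central; where it lies on the way, in per cent of the stretch, is another measure. Along the path the bonds change in one stage.

How high does the transition state stand? In the calculation the climb comes out as a 39.9 kcal/mol barrier above the minimum at the reactant end of the path, in electronic energy at B3LYP-D3(BJ)/def2-SVP in the gas phase. Beside it stands a 46.1 kcal/mol barrier above the minimum at the reactant end of the path, in electronic energy at ωB97M-V/def2-TZVP//B3LYP-D3(BJ)/def2-SVP in the gas phase.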